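`[Pd+:5]<-1([CH2:3][CH2:6]c2cc(cc3c2nc(SCc2c(F)cccc2)s3)C(F)(F)F)<-[P:4](C(C)C)(CC[P:1]1(C(C)C)C(C)C)C(C)C`

The fused ring with its nitrogen and sulfur comes through untouched, and so do its trifluoromethyl group and the sulfur link out to the fluorobenzyl group. P1 and P4 stay on Pd5 on both sides. Here is the step.

`[Pd+:5]<-1([CH2:3][CH2:6]c2cc(cc3c2nc(SCc2c(F)cccc2)s3)C(F)(F)F)<-[P:4](C(C)C)(CC[P:1]1(C(C)C)C(C)C)C(C)C>>[PdH+:5]<-1<-2(<-[CH:6](=[CH2:3]1)c1cc(C(F)(F)F)cc3c1nc(s3)SCc1ccccc1F)<-[P:4](C(C)C)(C(C)C)CC[P:1]2(C(C)C)C(C)C`

What happens here is the loss of a beta hydrogen from a cationic palladium alkyl to the metal. What sits on the metal? At the start Pd5 bears bis(diisopropylphosphino)ethane. The whole bears a single positive charge, with no counterion. I read the chain next. C3 is the end carbon, bonded to Pd5. C6 is its neighbour and carries the fused ring. In the drawing Pd5-H6 forms while C6-H6 breaks; C6 joins Pd5 as part of the bound alkene. At the start H6 and C6 are held by Pd5 in an agostic contact that is not drawn. Behind both geometries and energies stands OrbMol v2, a neural network potential.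

The forecaster had the kind of step, the drawing and a short note on the start, and no number. It reasoned that the C6-H6 bond already leaned into the open site, so much of the approach was paid for and H6 only had to slide onto the metal while C3 and C6 built their double bond. It judged the chelating diphosphine a strong donor that left the cationic metal rich enough to cleave that contact easily. It then weighed the cost of a hydride opposite a phosphorus and the loss of the agostic stabilisation, and put the end modestly uphill. It credited the aryl group on C6 with some help, through conjugation with the new alkene and back-donation into the electron-poor ring, offset a little by the fused ring pressing against the isopropyl groups. It assumed the nearby nitrogen stayed uninvolved. It pictured a late saddle, near the end in energy, with Pd5-H6 almost a full hydride bond and C6-H6 stretched well past its agostic length yet unbroken.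

I start with the atom on the move. At the saddle point Pd5-H6 is 1.59 Å, in the second minimum 1.57 Å. For Pd5-H6 at the saddle the forecast was 1.62 Å, 0.03 Å too long. C6-H6 moves from 1.18 Å in the first minimum to 1.68 Å at the saddle point. For C6-H6 at the saddle point the guess came to 1.48 Å, 0.20 Å too short.

Now the carbons. Pd5-C6 goes from 2.35 Å in the first minimum to 2.27 Å at the saddle. At the transition state Pd5-C3 reads 2.15 Å; it is 2.03 Å in the first minimum and 2.29 Å in the second minimum. At the transition state C3-C6 stands at 1.41 Å; it is 1.50 Å in the first minimum and 1.37 Å in the second minimum.

The phosphorus pair comes next. At the start C3 stands across Pd5 from P1, at the end the former H6 from P4; forms with the ligands rearranged were not computed. Pd5-P4 passes from 2.24 Å through 2.32 Å at the transition state to 2.36 Å. Pd5-P1 runs from 2.35 Å through 2.29 Å in the transition structure to 2.24 Å.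

Now I want the energies. OrbMol v2 approximates ωB97M-V/def2-TZVPD, and a small network trained at this level on similar steps corrected its electronic energies. Electronic energies include no zero-point energy, and a hydrogen moves in this step. Barriers start from the starting minimum, in gas-phase electronic energy, unless noted. The path passes a saddle point 4.6 kcal/mol above the start in electronic energy and carries a free energy barrier of 3.7 kcal/mol at 298 K and one atmosphere (low modes after Grimme). One initial conformer underlies the barrier. The guess of 5.0 kcal/mol for the barrier in electronic energy came out 0.4 kcal/mol too high. The correction enters the electronic energy only, and the thermal terms are the potential's own.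

The end of the step is still to read. The step ends 1.4 kcal/mol above its start in electronic energy. For the end minus the start in electronic energy the forecast was 3.5 kcal/mol, 2.1 kcal/mol too high. In free energy at 298 K, end minus start is 0.7 kcal/mol.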